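`Cc1ccc(NC(=O)c2ccc(CN3CCN(C)CC3)c(C(F)(F)F)c2)cc1[O:1][CH:2]1[CH2:3][CH2:4][N:5](C(=O)c2cccnc2C)[CH2:7][CH2:6]1`

A: Begin at the methylpiperazine. Its other ring nitrogen carries a methylene that leads to a benzene ring, which also holds a trifluoromethyl group.

B: An amide then links that ring to a second benzene ring, which bears a methyl group and, beside it, O1.

A: O1 is bonded to C2 of a piperidine ring, and the ring nitrogen N5 carries a carbonyl attached to a methylpyridine.

B: There is the moving part: C3, C4, N5, C7, C6 and C2 of that ring. No bond forms or breaks: this is a piperidine ring leaving its chair.

A: Which chair does it leave, and where does it go? The chair is the one in which O1 on C2 is axial. The two minima are a chair and a boat-like form.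

B: The forecaster saw the acyl group on N5 and took that nitrogen as nearly planar through amide conjugation, which flattens that end of the ring and removes a set of gauche and eclipsing penalties. It therefore placed the barrier a little below that of a saturated carbon ring. It read the start as the less favoured chair, yet judged the penalty small, since slim oxygen meets only the axial hydrogens on C4 and C7 and its aryl group can rotate away. Leaving the chair releases that strain, which it thought would trim both the barrier and the end energy. In the twist-boat it put O1 in a pseudo-equatorial site on C2, kept the amide planar, and charged the remaining cost to torsional strain along C2-C3, C3-C4, C2-C6 and C6-C7. With no axial hydrogen on N5 there is no flagpole clash, and it treated the pyridine and anilide parts as spectators.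

A: What did the calculation find? Read each energy as a gas-phase electronic energy and each barrier as the height above the first minimum; a free energy is named as such. Trained on ωB97M-V/def2-TZVPD data, the neural network potential OrbMol v2 supplied geometries and energies; only one starting conformer was followed.

B: The path has a barrier of 7.0 kcal/mol in electronic energy and 7.4 kcal/mol as a free energy of activation (298 K, low modes after Grimme). It also carries 3.9 kcal/mol in electronic energy for the reverse step. Counted from the start, the final form is 3.1 kcal/mol higher in electronic energy. In free energy the end lies at 3.8 kcal/mol against the start.

A: And the ring itself? In the chair the total pucker of the ring is 0.55 Å, at the saddle point 0.57 Å, in the boat-like form 0.74 Å. The angle sum at N5 is about 360° in the chair, 360° at the saddle point and about 360° in the boat-like form.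

B: How did the forecast do? For the barrier the guess was 9.5 kcal/mol, 2.5 kcal/mol too high. For end minus start the guess was 4.5 kcal/mol, 1.4 kcal/mol too high.

A: What stays open? Other ways out of this chair, and the other chair, were not computed.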